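How far can the median of a class stand in for one of its members? Let us test the question on one case, and you can follow it from the drawings alone.

Look at the reactant, `C=[C:6]1[C-:1](C)[C@@H:8](C)[NH2+:4]1`. You see a ring of four atoms: N4, C6, C1 and C8. N4 is drawn with a positive charge and two hydrogens, C1 with a negative charge and a methyl group. C6 bears a methylene group outside the ring, and C8 carries a methyl group and a hydrogen. Now look at the product, `C=[C:6](/[C:1](C)=[CH:8]\C)[NH2:4]`. What has happened to the ring? It is open. N4 is still joined to C6, but its link to C8 is gone, so N4-C8 breaks. And the carbon chain? C1-C8 rises to a double bond in the drawing, and both formal charges have gone. The whole change reads `C=[C:6]1[C-:1](C)[C@@H:8](C)[NH2+:4]1>>C=[C:6](/[C:1](C)=[CH:8]\C)[NH2:4]`.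

Before you ask for a number on this case, you need to know what kind of company it keeps.

The members of the class share this much: N4-C8 breaks, and C1-C8 and C6-C1 change their bond order, from one reactant molecule, in the RGD1 data set, computed anew at B3LYP-D3(BJ)/def2-SVP. Nothing else is shared by rule. The numbers of the class are counted over 33 of the reactions of this class from the RGD1 data set that we have computed anew, drawn by lot, each with a path of our own that joins its two ends.

A word on the convention comes next, as the talk now turns to energies: energies are given in electronic energy at ωB97M-V/def2-TZVP//B3LYP-D3(BJ)/def2-SVP in the gas phase, unless something else is named, and a barrier is counted from the minimum at the reactant end of the path.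

How close does such a card come when it is tried on its own reactions? The test gives a mean absolute error of 2.7 kcal/mol for the card's own estimate of the barrier in electronic energy (the median of the other members), each member left out in turn. Counted another way, for 61% of the members the left-out estimate lies within two kcal/mol of the calculated barrier.

Now to the anchor itself. What is the middle value? The card holds a median barrier of the class of 10.2 kcal/mol in electronic energy above the minimum at the reactant end of the path. Toward the bottom of the spread stands a 10th-percentile barrier of the class of 7.0 kcal/mol.

What does the card say for our ring opening, then? Here is the answer with its miss: the class card's estimate of 10.2 kcal/mol for the barrier in electronic energy above the minimum at the reactant end of the path at ωB97M-V/def2-TZVP//B3LYP-D3(BJ)/def2-SVP in the gas phase, made without this reaction, came out 0.8 kcal/mol too low.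

The estimate is not a calculation of this reaction, so you want the case's own energies beside it. The path through the saddle point has an 11.0 kcal/mol barrier in electronic energy above the minimum at the reactant end of the path at ωB97M-V/def2-TZVP//B3LYP-D3(BJ)/def2-SVP in the gas phase. And where does the path end? For the open chain the calculation finds a reaction energy of -58.0 kcal/mol in electronic energy between the minima at the two ends of the path at ωB97M-V/def2-TZVP//B3LYP-D3(BJ)/def2-SVP in the gas phase. As for the place of the saddle point along the path, this is an early transition state.

The lengths remain. How far is the breaking bond stretched at the saddle points of the class? The card records a median N4-C8 length of 1.83 Å at the transition states of the class, with a 10th-percentile N4-C8 length of 1.73 Å and a 90th-percentile N4-C8 length of 1.93 Å on either side. For our case, the class card's estimate of 1.84 Å for N4-C8 at the transition state, made without this reaction, came out 0.01 Å too long. The optimised saddle point itself has N4-C8 measuring 1.83 Å at the transition state.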